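Bonds that change in `CC(=O)[N-:5][N+:8](C)=[CH2:9].C1CC1[C:3]#[CH:2]>>CC(=O)[N:5]1[N:8](C)[CH2:9][C:3](C2CC2)=[CH:2]1`: C9-C3 forms, N5-C2 forms, C9-N8 drops to a single bond, and C3-C2 drops from a triple to a double bond. Nothing on that list breaks outright, and every atom of both partners ends up in the product.

Start with the partner on the left. N5 carries the acetyl group and a formal negative charge. N5 is joined to N8, which carries a methyl group and a formal positive charge. N8 is double-bonded to C9, a methylene end. That makes a unit of three atoms with N5 and C9 as its termini.

The other partner is a terminal alkyne. C2 carries the hydrogen, and C3 carries the cyclopropyl group, a three-membered ring that stays intact in the drawn product.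

Which end goes to which? The drawing pairs C9 with C3, the carbon bearing the cyclopropyl group, and N5 with C2, the carbon bearing the hydrogen. C9 gains a carbon neighbour, and C2 gains a nitrogen neighbour.

Now read the product. Three atoms from one partner and two from the other close a five-membered ring, running N5, N8, C9, C3, C2 and back to N5. C9 is now a ring methylene bonded to N8 and C3. N5 and N8 stay joined, N5 keeps its acetyl group, N8 keeps its methyl group, and both formal charges are gone. C3 and C2 form the ring's double bond, with the cyclopropyl group on C3 and the hydrogen on C2.

No structure was relaxed in a solvent: each number there rests on single points at the gas-phase geometries and is set against the gas phase; energies are electronic, at B3LYP-D3(BJ)/def2-SVP, the barrier counted from the complex of the two partners; 0.5 kcal/mol or less counts as about the same. For this step the calculation finds a barrier of 11.7 kcal/mol in the gas phase. For acetonitrile, the conductor-like model raises the barrier by 1.5 kcal/mol; SMD raises it by 1.5 kcal/mol. For toluene, the conductor-like model raises the barrier by 0.9 kcal/mol; SMD raises it by 0.9 kcal/mol. Acetonitrile leaves the barrier 0.6 kcal/mol above where toluene leaves it, both in the conductor-like model. The carbonyl of the acetyl group is drawn the same way on both sides of the arrow. The charges are IAO charges. The labelled atoms are the two nitrogens N5 and N8, the methylene carbon C9 and the alkyne carbons C3 and C2; at them C9-C3 and N5-C2 form, C9-N8 drops to a single bond and C3-C2 drops to a double bond. The labelled atoms bear 0.19 e less charge, whatever its sign, at the transition state than at the reactant end of the path. Take 100 steps computed alike whose labelled atoms bear over 0.10 e less charge, signs aside, at the transition state: acetonitrile in the conductor-like model lowers the barrier in 31 of them, leaves it about the same in 38 and raises it in 31; this step is among the 31 with the higher barrier; in SMD acetonitrile raises this step's barrier.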